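Let's start with what all four paths share. On the board we have the diene `CC(=O)/[CH:8]=[CH:1]/[CH:6]=[CH2:3]` and the aldehyde `Fc1cccc([CH:9]=[O:4])c1`. C3 and C8 are the two ends of the diene, C9 and O4 are the two ends of the aldehyde's carbonyl group, and whichever way they meet, a six-membered ring closes. Inside that ring, C1-C6 rises to a double bond, C8-C1 drops to a single bond, C6-C3 drops to a single bond, and C9-O4 drops to a single bond. The acetyl group stays on C8, and the fluorinated aromatic ring stays on C9.

The fork lies in which end meets which. On the ortho paths, C8-C9 forms and C3-O4 forms, and the ring carries its acetyl group and its aromatic ring on neighbouring carbons. On the meta paths, C3-C9 forms and C8-O4 forms, and O4 stands between those two carbons. Each pairing comes in two forms, endo and exo, and we can write four products: endo ortho `CC(=O)[C@H]1C=CCO[C@H]1c1cccc(F)c1`, exo meta `CC(=O)[C@H]1C=CC[C@H](c2cccc(F)c2)O1`, endo meta `CC(=O)[C@@H]1C=CC[C@H](c2cccc(F)c2)O1` and exo ortho `CC(=O)[C@@H]1C=CCO[C@H]1c1cccc(F)c1`. In all four transition states the acetyl group's carbonyl is s-cis to the reacting C8-C1 double bond, and in each of them the reacting atoms form a ring of six atoms.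

One convention before we ask anything: the bond orders are of Wiberg's kind, in the IAO basis, at B3LYP-D3(BJ)/def2-SVP. Now the questions for each saddle point. How long are the two forming bonds? How far have they come? How high is the barrier? And which paths can we tell apart at all?

We begin with endo ortho. The optimised structure has 2.22 Å for C8-C9 and 1.83 Å for C3-O4 at the transition state of the endo ortho path. Here the two forming bonds have made 44% of their change in bond order on average. Beside that we note a synchronicity of 0.83 at the transition state of the endo ortho path. For the energies we need the setting on the board: the setting, unless another is named: electronic energy, ωB97M-V/def2-TZVP//B3LYP-D3(BJ)/def2-SVP, the gas phase, with a barrier measured from the separated molecules. This saddle point comes to a barrier on the endo ortho path of 23.5 kcal/mol in electronic energy above the separated molecules at ωB97M-V/def2-TZVP//B3LYP-D3(BJ)/def2-SVP in the gas phase. For the whole step we write a reaction energy of -20.5 kcal/mol in electronic energy between the separate, relaxed molecules of the two sides at ωB97M-V/def2-TZVP//B3LYP-D3(BJ)/def2-SVP in the gas phase on the endo ortho path.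

Next comes exo meta, with the other pairing of ends. Its saddle point shows 2.03 Å for C3-C9 and 1.99 Å for C8-O4 at the transition state of the exo meta path. At this point the two forming bonds have made 45% of their change in bond order on average. We also note a synchronicity of 0.88 at the transition state of the exo meta path. The climb comes out as a barrier on the exo meta path of 27.1 kcal/mol in electronic energy above the separated molecules at ωB97M-V/def2-TZVP//B3LYP-D3(BJ)/def2-SVP in the gas phase. For the whole step we write a reaction energy of -22.4 kcal/mol in electronic energy between the separate, relaxed molecules of the two sides at ωB97M-V/def2-TZVP//B3LYP-D3(BJ)/def2-SVP in the gas phase on the exo meta path.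

Endo meta keeps that pairing. The calculation has 2.00 Å for C3-C9 and 2.01 Å for C8-O4 at the transition state of the endo meta path. In this structure the two forming bonds have made 45% of their change in bond order on average. Next to it goes a synchronicity of 0.87 at the transition state of the endo meta path. This path has a barrier on the endo meta path of 24.8 kcal/mol in electronic energy above the separated molecules at ωB97M-V/def2-TZVP//B3LYP-D3(BJ)/def2-SVP in the gas phase. Its step as a whole shows a reaction energy of -23.4 kcal/mol in electronic energy between the separate, relaxed molecules of the two sides at ωB97M-V/def2-TZVP//B3LYP-D3(BJ)/def2-SVP in the gas phase on the endo meta path.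

Exo ortho brings us back to the pairing we began with. The computed structure has 2.24 Å for C8-C9 and 1.84 Å for C3-O4 at the transition state of the exo ortho path. Here the two forming bonds have made 43% of their change in bond order on average. We add a synchronicity of 0.83 at the transition state of the exo ortho path. The path shows a barrier on the exo ortho path of 24.1 kcal/mol in electronic energy above the separated molecules at ωB97M-V/def2-TZVP//B3LYP-D3(BJ)/def2-SVP in the gas phase. Its step as a whole comes to a reaction energy of -21.9 kcal/mol in electronic energy between the separate, relaxed molecules of the two sides at ωB97M-V/def2-TZVP//B3LYP-D3(BJ)/def2-SVP in the gas phase on the exo ortho path.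

Now we set the two ortho paths side by side. The barrier in electronic energy above the separated molecules at ωB97M-V/def2-TZVP//B3LYP-D3(BJ)/def2-SVP in the gas phase of the endo ortho path and that of the exo ortho path lie 0.6 kcal/mol apart, which counts as about the same. The endo ortho path and the exo ortho path lie too close to name a winner. Then we look across the whole series. The highest barrier in electronic energy above the separated molecules at ωB97M-V/def2-TZVP//B3LYP-D3(BJ)/def2-SVP in the gas phase in the series is 27.1 kcal/mol, on the exo meta path, and the four paths span a range of 3.6 kcal/mol between the lowest and the highest value of the barrier in electronic energy above the separated molecules at ωB97M-V/def2-TZVP//B3LYP-D3(BJ)/def2-SVP in the gas phase in the series.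

What do we see when we compare the pairings of ends, keeping the shape word? For the two exo paths, the barrier in electronic energy above the separated molecules at ωB97M-V/def2-TZVP//B3LYP-D3(BJ)/def2-SVP in the gas phase on the exo meta path, 27.1 kcal/mol, is higher than that on the exo ortho path, 24.1 kcal/mol. For the two endo paths, the barrier in electronic energy above the separated molecules at ωB97M-V/def2-TZVP//B3LYP-D3(BJ)/def2-SVP in the gas phase on the endo ortho path, 23.5 kcal/mol, is lower than that on the endo meta path, 24.8 kcal/mol. And if we keep the meta pairing and compare the two shape words, the barrier in electronic energy above the separated molecules at ωB97M-V/def2-TZVP//B3LYP-D3(BJ)/def2-SVP in the gas phase on the exo meta path, 27.1 kcal/mol, is higher than that on the endo meta path, 24.8 kcal/mol. Where along the path do the four saddle points stand? The transition state is central in all four paths.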